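Start with the ring of atoms in which the bonds change, and read it off the reaction as drawn: `CC[N-:5]/[N+:2](C)=[N:3]/C.FC(F)(F)[C:7]#[CH:1]>>CC[N:5]1[N:2](C)[N:3](C)[C:7](C(F)(F)F)=[CH:1]1`. The step drawn here, read from left to right, is a 1,3-dipolar cycloaddition of an azimine to an alkyne. At the saddle point the reacting atoms form a ring of five atoms: N5, N2 and N3 from one molecule, C7 and C1 from the other.

What are the two molecules? In the azimine `CC[N-:5]/[N+:2](C)=[N:3]/C` you see a chain of three nitrogens, N5, N2 and N3. N5 carries a negative formal charge and N2 a positive one. N2 is joined to N5 by a single bond and to N3 by a double bond. The alkyne `FC(F)(F)[C:7]#[CH:1]` has its triple bond between C7 and C1, and that triple bond stands at the end of the molecule: C1 carries one hydrogen, and C7 carries the trifluoromethyl group.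

What sits on the reacting atoms? Go along the nitrogen chain and you find an ethyl group on N5, a methyl group on N2 and a methyl group on N3. So the two ends of the chain differ: ethyl at N5, methyl at N3. The two ends of the alkyne differ as well: hydrogen at C1, trifluoromethyl at C7.

Which end meets which? You can read that from the labels: N3 goes to C7, and N5 goes to C1. Two bonds form, then: N3-C7 forms and N5-C1 forms. Does any bond break? None does. N3-N2 drops to a single bond, and C7-C1 drops to a double bond. N5-N2 is drawn as a single bond on both sides of the reaction, and the formal charges on N5 and N2 are gone from the drawn product.

And what do you have at the end? The product `CC[N:5]1[N:2](C)[N:3](C)[C:7](C(F)(F)F)=[CH:1]1` is a five-membered ring of three nitrogens and two carbons, running N5, N2, N3, C7, C1 and back to N5. Its one double bond lies between C7 and C1. Every group stays on its atom: the ethyl group on N5, the methyl groups on N2 and N3, the trifluoromethyl group on C7, the hydrogen on C1.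

At B3LYP-D3(BJ)/def2-SVP in the gas phase: electronic energies, counted from the complex of the two partners; a bond's progress is the share made of its change in Wiberg bond order between the path's two ends. The step has a barrier of 8.7 kcal/mol and a reaction energy of -55.3 kcal/mol. The saddle point has N3-C7 at 2.32 Å (bond order 0.24) and N5-C1 at 2.08 Å (bond order 0.35). On the mean the two forming bonds have come 26% of their way at the saddle point; the 158 steps of its class computed alike show a median of 30%, eight of ten between 28% and 32%: this step lies under the lower end of that span. Halved at the median of their reaction energies, -51.5 kcal/mol, these steps show a median of 29% at the saddle points of the more downhill half and of 30% in the other half: in this class the two halves do not part clearly; this step is of the more downhill half. Its class beside two others computed alike, in the order of their median reaction energies; each gives that median and the median of how far the bonds have come at the saddle points: this step's class, 158 steps: -51.5 kcal/mol, 30%; a Claisen-type [3,3]-sigmatropic rearrangement of an allyl vinyl or allyl aryl ether, sulfide or amine, 2,117 steps: -16.3 kcal/mol, 44%; a Cope rearrangement, 509 steps: -2.0 kcal/mol, 49%.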